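A: On the left of `C[Si](C)(C)[C:7]1=[CH:8][CH2:5][C:9](=[O:2])[C@H:6]1C>>C[Si](C)(C)/[C:7](=[CH:6]/C)[CH:8]=[CH2:5].[C-:9]#[O+:2]` a trimethylsilyl group sits on C7, a methyl group sits on C6, and the carbonyl carbon C9 is bonded to both C6 and C5. The ring of the ketone has five atoms.

B: And the double bond of that ring?

A: C7 and C8 share it, and C5 is a methylene group next to C8. On the right stand a diene and carbon monoxide.

B: So what kind of step is this?

A: As drawn, from left to right, this step is a cheletropic loss of carbon monoxide from a cyclic ketone to a diene.

B: Which bonds change?

A: C6-C9 and C5-C9 break. C6-C7 rises to a double bond, and C8-C5 rises to a double bond. C7-C8 drops to a single bond, and C9-O2 rises to a triple bond.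

B: What would one expect of the energies from the structures alone?

A: The forecaster reasoned that the two carbon-carbon single bonds lost would outweigh the stronger carbon-oxygen bond and the new conjugation, so the products should lie above the reactant. It expected the barrier to come from breaking both bonds in one concerted motion before the conjugation of the diene was available. The forecaster thought the silyl and methyl groups would lower that barrier slightly.

B: How high is the climb, then?

A: Energies are given in electronic energy at ωB97M-V/def2-TZVP//B3LYP-D3(BJ)/def2-SVP in the gas phase, unless something else is named, and a barrier is counted from the reactant at its lowest located minimum. The calculation finds a 59.2 kcal/mol barrier in electronic energy above the reactant at its lowest located minimum at ωB97M-V/def2-TZVP//B3LYP-D3(BJ)/def2-SVP in the gas phase. The blind forecast of 50.0 kcal/mol for the barrier in electronic energy above the reactant at its lowest located minimum at ωB97M-V/def2-TZVP//B3LYP-D3(BJ)/def2-SVP in the gas phase was 9.2 kcal/mol too low.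

B: Is there a second place to start the count?

A: The path has its own end, and from there the climb comes out as a 59.2 kcal/mol barrier in electronic energy above the minimum at the reactant end of the path at ωB97M-V/def2-TZVP//B3LYP-D3(BJ)/def2-SVP in the gas phase.

B: Keep the geometries and change the level. What comes out?

A: On the geometries optimised at B3LYP-D3(BJ)/def2-SVP, the saddle point's and those of the minima on both sides, the barrier in electronic energy above the reactant at its lowest located minimum in the gas phase comes to 56.1 kcal/mol at B3LYP-D3(BJ)/def2-SVP, 52.5 kcal/mol at B3LYP-D3(BJ)/def2-TZVP, 58.5 kcal/mol at M06-2X/6-31G(d), 65.2 kcal/mol at ωB97X-D/def2-SVP and 59.2 kcal/mol at ωB97M-V/def2-TZVP.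

B: And each shift from the geometry's own level?

A: Set against B3LYP-D3(BJ)/def2-SVP, B3LYP-D3(BJ)/def2-TZVP//B3LYP-D3(BJ)/def2-SVP lowers the barrier, counted from the reactant at its lowest located minimum, by 3.7 kcal/mol, both in electronic energy in the gas phase. Next, set against B3LYP-D3(BJ)/def2-SVP, M06-2X/6-31G(d)//B3LYP-D3(BJ)/def2-SVP raises the barrier, counted from the reactant at its lowest located minimum, by 2.4 kcal/mol, both in electronic energy in the gas phase. Then, set against B3LYP-D3(BJ)/def2-SVP, ωB97X-D/def2-SVP//B3LYP-D3(BJ)/def2-SVP raises the barrier, counted from the reactant at its lowest located minimum, by 9.1 kcal/mol, both in electronic energy in the gas phase.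

B: What do the continuum models add?

A: Going from the gas phase to a conductor-like polarizable continuum model of toluene at B3LYP-D3(BJ)/def2-SVP, in electronic energy, raises the barrier, counted from the reactant at its lowest located minimum, by 1.1 kcal/mol. Alongside it, going from the gas phase to the SMD (solvation model based on density) continuum model of toluene at B3LYP-D3(BJ)/def2-SVP, in electronic energy, raises the barrier, counted from the reactant at its lowest located minimum, by 2.5 kcal/mol.

B: And a second solvent?

A: Going from the gas phase to a conductor-like polarizable continuum model of acetonitrile at B3LYP-D3(BJ)/def2-SVP, in electronic energy, raises the barrier, counted from the reactant at its lowest located minimum, by 2.1 kcal/mol. With the other model, going from the gas phase to the SMD (solvation model based on density) continuum model of acetonitrile at B3LYP-D3(BJ)/def2-SVP, in electronic energy, raises the barrier, counted from the reactant at its lowest located minimum, by 3.3 kcal/mol.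

B: Where does the step lead?

A: The path shows a 28.7 kcal/mol reaction energy in electronic energy between the minima at the two ends of the path at B3LYP-D3(BJ)/def2-SVP in the gas phase. It also shows a 25.5 kcal/mol reaction energy in electronic energy between the minima at the two ends of the path at ωB97M-V/def2-TZVP//B3LYP-D3(BJ)/def2-SVP in the gas phase. The products have a 27.6 kcal/mol reaction energy in electronic energy between the separate, relaxed molecules of the two sides at ωB97M-V/def2-TZVP//B3LYP-D3(BJ)/def2-SVP in the gas phase. The blind forecast of 17.0 kcal/mol for the reaction energy in electronic energy between the separate, relaxed molecules of the two sides at ωB97M-V/def2-TZVP//B3LYP-D3(BJ)/def2-SVP in the gas phase was 10.6 kcal/mol too low.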